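As drawn, the step is `FC(F)C[C@@:1]1(F)[N:2]=[N:3]1>>FC(F)C[C:1]F.[N:2]#[N:3]`, with a fluorine atom on the reacting carbon C1 and, on the methylene group next to it, a difluoromethyl group.

The step drawn here, read from left to right, is a loss of dinitrogen from a diazirine to a carbene.

The reactant `FC(F)C[C:1]1(F)[N:2]=[N:3]1` holds a three-membered ring of one carbon and two nitrogen atoms, and the two nitrogens of that ring are joined by a double bond. The product side has two separate molecules. One is the carbene `F[C:1]CC(F)F`, in which C1 is the carbene carbon, drawn with no formal charge. The other is dinitrogen, `[N:2]#[N:3]`, made up of N2 and N3. C1-N2 and C1-N3 both break, and these bonds are all that joins the nitrogen pair to the carbon framework in the drawing. No new bond joins two atoms that were apart in the reactant. N2-N3, drawn double in the ring, is drawn triple in dinitrogen.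

The class is one in which one molecule becomes two; each reaction energy is the difference between the separate, relaxed molecules of the two sides: what the product side has, less what the reactant side has; a single level serves throughout, B3LYP-D3(BJ)/def2-SVP in the gas phase, for geometries and harmonic frequencies too; 298.15 K, every species an ideal gas at 1 atm. The correction of this step is -14.4 kcal/mol: its reaction energy is 15.0 kcal/mol in electronic energy and 0.6 kcal/mol in free energy. By itself the entropy term is -11.5 kcal/mol: each of the two products has translation and rotation of its own, where the one reactant had a single share; the remaining -2.9 kcal/mol of the correction comes from zero-point energy and thermal enthalpy. Whatever the class, over 8,144 computed steps in which one molecule becomes two, the largest with 24 non-hydrogen atoms, the corrections have their median at -15.1 kcal/mol; -17.1 kcal/mol to -13.3 kcal/mol holds four in five; so a step of no known class is estimated by its electronic reaction energy less 15.1 kcal/mol, with 2.0 kcal/mol as the margin. That margin comes from the steps counted, most of which lose a small molecule, and does not hold for every class: many steps that split a molecule take off about 18 kcal/mol. The 107 steps counted for this class have their median correction at -14.3 kcal/mol, and four in five of the corrections lie between -14.8 kcal/mol and -12.9 kcal/mol; the step told here stands inside that range. For a further step of the class: take 14.3 kcal/mol off its electronic reaction energy to obtain the one in free energy; margin 1.4 kcal/mol, that range's farthest reach from its median; such a margin covers the correction alone and says nothing of how accurate either reaction energy is. Worked on this step, the rule by the count of molecules gives -0.1 kcal/mol; computed: 0.6 kcal/mol; 0.7 kcal/mol apart, inside the count's margin of 2.0 kcal/mol. With the class known, 15.0 kcal/mol less 14.3 kcal/mol comes to 0.7 kcal/mol, which leaves 0.1 kcal/mol to the computed 0.6 kcal/mol, inside the class's margin of 1.4 kcal/mol; here the class's rule comes nearer. With the geometries unchanged, a better level, ωB97M-V/def2-TZVP, gives this step an electronic reaction energy of +8.4 kcal/mol. In free energy that makes -6.0 kcal/mol, which is downhill, not uphill.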